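Which groups sit on the reacting atoms in `CC(C)C[C:4]#[N+:5][CH-:8]/[C:9](C)=[N:1]/C>>CC(C)C[c:4]1[n:1](C)[c:9](C)[cH:8][n:5]1`? C4 carries an isobutyl group and is triply bonded to N5, which has a formal positive charge. N5 is bonded to C8, a carbon with one hydrogen and a formal negative charge. C8 is bonded to C9, which carries a methyl group and is doubly bonded to N1. N1 carries a methyl group of its own. The reactant holds no ring.

The step drawn here, read from left to right, is a ring closure of a C-imidoyl nitrile ylide to an imidazole.

Which bonds change? C4 and N1 are the two atoms that become joined, and C4-N1 is the one bond that forms. No bond breaks as drawn. Three bonds change their order when the product is written with localised double bonds. C4-N5 goes from a triple bond to a double bond. C9-N1 drops to a single bond. C8-C9 rises to a double bond.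

What happens to the atoms and the formal charges? No atom leaves and none joins, and no hydrogen moves: the two structures are isomers. The formal positive charge on N5 and the formal negative charge on C8 are both absent from the product, which is neutral as drawn.

What is new in the product? `C[c:9]1[cH:8][n:5][c:4](CC(C)C)[n:1]1C` holds a five-membered ring. C4 now bears the isobutyl group and two ring nitrogens, N1 and N5. N1 keeps its methyl group and is now bonded to C4 and C9.

Both barriers are electronic energies in the gas phase, counted from the reactant at its lowest located minimum, on geometries from B3LYP-D3(BJ)/def2-SVP.

This step's barrier is 2.9 kcal/mol at M06-2X/def2-TZVP and 1.2 kcal/mol at ωB97M-V/def2-TZVP: it moves by -1.7 kcal/mol.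

The class's own record, 40 steps computed alike: a median move of -1.4 kcal/mol, eight of ten from -1.9 kcal/mol to +1.0 kcal/mol: this step lies inside that span.

A next step of this class computed alike: its barrier at M06-2X/def2-TZVP plus the class's median, give or take 2.4 kcal/mol, is what to expect at ωB97M-V/def2-TZVP: it held in eight of ten or more of these steps.

For this step the sum is 1.5 kcal/mol and the barrier at ωB97M-V/def2-TZVP 1.2 kcal/mol: 0.3 kcal/mol apart, within the allowance; taken as it is, the barrier at M06-2X/def2-TZVP misses that at ωB97M-V/def2-TZVP by 1.7 kcal/mol; this step is one of the 40 steps counted.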